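Notes to self, diazo compound plus alkyne. On the left of `CC[C:3](C)=[N+:1]=[N-:8].c1coc([C:2]#[CH:9])n1>>CC[C@@:3]1(C)[N:1]=[N:8][CH:9]=[C:2]1c1ncco1` the diazo carbon C3 carries a methyl and an ethyl group, with N1 and then N8 running out from it. On the alkyne, C2 carries an oxazole ring, bonded through the ring carbon between oxygen and nitrogen, while C9 carries only a hydrogen. As drawn, from left to right, this step is a 1,3-dipolar cycloaddition of a diazo compound to an alkyne. C3-C2 and N8-C9 are the two new bonds, C3-N1 drops to a single bond, and C2-C9 drops from a triple to a double bond. The product ring holds five atoms: C3, N1, N8, C9 and C2.

The forecaster reasoned that the two alkyl groups on C3 would raise the highest occupied orbital of the diazo compound. It expected the oxazole ring to polarize the triple bond and lower its lowest empty orbital. The frontier-orbital gap should then be modest, and that gap should set the height of the barrier. The forecaster thought the two groups on C3 would push the barrier up a little. For the reaction energy, the forecaster reasoned that two pi bonds would be traded for two new sigma bonds. It reasoned that the quaternary C3 would cost the ring extra stabilization, but the bond accounting alone should make the step run downhill.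

Convention for everything below: energies are given in electronic energy at ωB97M-V/def2-TZVP//B3LYP-D3(BJ)/def2-SVP in the gas phase and a barrier is counted from the separated molecules, unless something else is named. The bare electronic count comes to a barrier of 5.9 kcal/mol at ωB97M-V/def2-TZVP//B3LYP-D3(BJ)/def2-SVP in the gas phase, in electronic energy, above the separated molecules. On the height of the climb, the blind forecast of 14.0 kcal/mol for the barrier in electronic energy above the separated molecules at ωB97M-V/def2-TZVP//B3LYP-D3(BJ)/def2-SVP in the gas phase lies 8.1 kcal/mol over the calculated value.

Now through the kinds of energy, same zero. Zero-point energy comes first, with a barrier of 7.0 kcal/mol at ωB97M-V/def2-TZVP//B3LYP-D3(BJ)/def2-SVP in the gas phase, in electronic energy with zero-point energy, above the separated molecules. The next term is the heat taken up at constant pressure on the way to the saddle point. Enthalpy comes in as a barrier of 6.4 kcal/mol at ωB97M-V/def2-TZVP//B3LYP-D3(BJ)/def2-SVP in the gas phase, in enthalpy, above the separated molecules. The free-energy count opens with a barrier of 20.2 kcal/mol at ωB97M-V/def2-TZVP//B3LYP-D3(BJ)/def2-SVP in the gas phase, in free energy (harmonic, 1 atm), above the separated molecules. Changing the standard state gives a barrier of 18.3 kcal/mol at ωB97M-V/def2-TZVP//B3LYP-D3(BJ)/def2-SVP in the gas phase, in free energy (harmonic, 1 M), above the separated molecules. The Grimme treatment brings a barrier of 20.8 kcal/mol at ωB97M-V/def2-TZVP//B3LYP-D3(BJ)/def2-SVP in the gas phase, in free energy (low modes after Grimme, 1 atm), above the separated molecules. Its partner in the other standard state is a barrier of 18.9 kcal/mol at ωB97M-V/def2-TZVP//B3LYP-D3(BJ)/def2-SVP in the gas phase, in free energy (low modes after Grimme, 1 M), above the separated molecules.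

So far every barrier started at the separated molecules. The second zero is the complex that the two molecules form. The calculation places the saddle point at a barrier of 11.8 kcal/mol at ωB97M-V/def2-TZVP//B3LYP-D3(BJ)/def2-SVP in the gas phase, in electronic energy, above the complex of the two partners. The same zero carries a barrier of 12.0 kcal/mol at ωB97M-V/def2-TZVP//B3LYP-D3(BJ)/def2-SVP in the gas phase, in electronic energy with zero-point energy, above the complex of the two partners and a barrier of 10.9 kcal/mol at ωB97M-V/def2-TZVP//B3LYP-D3(BJ)/def2-SVP in the gas phase, in enthalpy, above the complex of the two partners. Free energy at that zero comes as a barrier of 15.3 kcal/mol at ωB97M-V/def2-TZVP//B3LYP-D3(BJ)/def2-SVP in the gas phase, in free energy (harmonic, 1 atm), above the complex of the two partners and a barrier of 15.3 kcal/mol at ωB97M-V/def2-TZVP//B3LYP-D3(BJ)/def2-SVP in the gas phase, in free energy (harmonic, 1 M), above the complex of the two partners. The Grimme treatment there comes as a barrier of 13.8 kcal/mol at ωB97M-V/def2-TZVP//B3LYP-D3(BJ)/def2-SVP in the gas phase, in free energy (low modes after Grimme, 1 atm), above the complex of the two partners and a barrier of 13.8 kcal/mol at ωB97M-V/def2-TZVP//B3LYP-D3(BJ)/def2-SVP in the gas phase, in free energy (low modes after Grimme, 1 M), above the complex of the two partners.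

How far apart do the two zeros lie? Counted from the complex of the two partners the barrier in electronic energy at B3LYP-D3(BJ)/def2-SVP in the gas phase is 8.2 kcal/mol higher than counted from the separated molecules. Keep basis-set superposition in mind: with a double-zeta basis, partners that sit close use each other's basis functions, so the complex and the saddle point both come out a few kcal/mol too low relative to the separated molecules.

Now where the step leads. The step has a reaction energy of -56.2 kcal/mol at B3LYP-D3(BJ)/def2-SVP in the gas phase, in electronic energy, between the minima at the two ends of the path. It also has a reaction energy of -61.1 kcal/mol at ωB97M-V/def2-TZVP//B3LYP-D3(BJ)/def2-SVP in the gas phase, in electronic energy, between the minima at the two ends of the path. It further has a reaction energy of -67.0 kcal/mol at ωB97M-V/def2-TZVP//B3LYP-D3(BJ)/def2-SVP in the gas phase, in electronic energy, between the separate, relaxed molecules of the two sides. The blind forecast of -48.0 kcal/mol for the reaction energy in electronic energy between the separate, relaxed molecules of the two sides at ωB97M-V/def2-TZVP//B3LYP-D3(BJ)/def2-SVP in the gas phase lies 19.0 kcal/mol over the calculated value.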